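The propyl member is drawn as `CC(C)/[CH:5]=[S+:3]/[O-:4].CCC[CH:9]=[CH2:6]>>CCC[C@@H:9]1[O:4][S:3][C@H:5](C(C)C)[CH2:6]1`, and the 2-furyl member as `CC(C)/[CH:5]=[S+:3]/[O-:4].c1coc([CH:9]=[CH2:6])c1>>CC(C)[C@@H:5]1[S:3][O:4][C@H:9](c2ccco2)[CH2:6]1`. The two reactions drawn here belong to one class: read from left to right, each is a 1,3-dipolar cycloaddition of a sulfine (a thiocarbonyl oxide) to an alkene.

The single change between the two structures is the group on C9: the propyl member has a straight propyl chain there, and the 2-furyl member has a furan ring joined through the ring carbon next to its oxygen. All else is common to both reactions. The sulfine is the same in each: C5 carries a hydrogen and an isopropyl group and is doubly bonded to S3, which bears a formal positive charge, and S3 is singly bonded to O4, which bears a formal negative charge. The partner is a terminal alkene, with C6 as its unsubstituted methylene end and C9 as the substituted carbon doubly bonded to it. Two bonds form, C5-C6 and O4-C9, and no atom leaves either molecule. C5-S3 and C6-C9 each drop to a single bond in the same step. C9, the atom that carries the changed group, is therefore itself an atom that gains a bond. Each product is a neutral, saturated five-membered ring running O4, S3, C5, C6, C9, with the isopropyl group on C5, the changed group on C9 and C6 as the ring methylene between them. C5 and C9 are both stereocentres as drawn.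

The barriers are told at B3LYP-D3(BJ)/def2-SVP, in the gas phase, all of them; which barrier is the lower is said only for gaps over 1.0 kcal/mol; the two barriers have one kind of zero: the separated molecules; the geometries come from B3LYP-D3(BJ)/def2-SVP for both kinds of energy, the harmonic frequencies from the same level; a free energy here means 298.15 K and an ideal gas at 1 atm for every molecule; at the saddle point the two molecules move as one: of two molecules' translation and rotation only one molecule's is left, and the free energy counts that loss where the electronic energy does not. In electronic energy the barrier is 6.3 kcal/mol for the propyl member and 3.0 kcal/mol for the 2-furyl member, a gap of 3.3 kcal/mol with the 2-furyl member as the lower. The propyl member's barrier stands at 20.8 kcal/mol and the 2-furyl member's at 17.7 kcal/mol in free energy; between the two lies a gap of 3.1 kcal/mol, the 2-furyl member being the lower. With the change of the kind of energy the propyl member's barrier moves by +14.5 kcal/mol and the 2-furyl member's by +14.7 kcal/mol; taken as the 2-furyl member's barrier less the propyl member's, the gap is -3.3 kcal/mol in electronic energy and -3.1 kcal/mol in free energy, a move of 0.2 kcal/mol. Taking the counted pairs of the class together, 436 pairs of 356 reactions, the same change of the kind of energy moves a barrier by 14.8 kcal/mol in the median and a pair's gap by 0.4 kcal/mol, sizes without sign; eight of ten gaps move by 0.8 kcal/mol or less; the order that is called in electronic energy, in 297 pairs, stands in free energy in 245, is turned round in none and is too close to call in 52; this pair is among those counted. Should a further pair of this class come up, the gap in free energy is usually found within 0.8 kcal/mol of the gap in electronic energy; against a gap's 0.4 kcal/mol, a barrier's own median move is 14.8 kcal/mol: twice as much or more; these numbers are on the change of the kind of energy alone, not on how true the harmonic treatment is. With 0.2 kcal/mol, the move of this pair's gap lies within the 0.8 kcal/mol that eight of ten keep; and the order stands: the lower barrier is the 2-furyl member's in electronic energy and in free energy.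

How often such an estimate holds was counted on some computed cases of the class; for further cases it may hold less often.

The def2-SVP basis is too small for the bonds of oxidised sulfur. With the geometries unchanged, a better level, ωB97M-V/def2-TZVP, gives electronic barriers of 17.3 kcal/mol for the propyl member and 13.9 kcal/mol for the 2-furyl member.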